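Good morning, everyone. Start at the reactant end of the path, where every bond still stands as drawn, and look at the board: `O=C(c1cccc(F)c1)[N:5]1[CH:4]=[CH:3][CH2:8]1>>O=C(c1cccc(F)c1)/[N:5]=[CH:4]/[CH:3]=[CH2:8]`. The left-hand structure holds a four-membered ring with one nitrogen and three carbons. Walk around it with me. N5 is bonded to C4, C4 and C3 share the double bond, C3 is bonded to the methylene carbon C8, and C8 closes the ring back onto N5. Outside the ring, N5 carries an acyl group: a carbonyl joined to a benzene ring that has a fluorine in the meta position. Now look at the right-hand structure. The ring is gone. N5 carries the same acyl group, but it now stands at one end of an open chain running N5, C4, C3, C8.

As drawn, from left to right, this step is a ring opening of N-acyl-2-azetines to N-acyl-1-azadienes.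

What does the drawing ask of those four atoms? You can read it off yourself. N5-C8 breaks. N5-C4 rises to a double bond. C3-C8 rises to a double bond. C4-C3 drops to a single bond. The acyl group looks the same on both sides, so keep your attention on the four atoms of the ring. What the drawing leaves open is the path itself, and we will take that in order.

You need two conventions in hand. What follows is electronic energy at B3LYP-D3(BJ)/def2-SVP in the gas phase, with each barrier counted from the minimum at the reactant end of the path, wherever nothing else is named. Bond orders are Wiberg bond orders in the IAO basis.

Keep your eye on N5-C8, the bond that breaks, as you step on to the path. 5% of the way along the stretch of the path in which the bonds change, the electronic energy at B3LYP-D3(BJ)/def2-SVP in the gas phase lies 13.3 kcal/mol above the minimum at the reactant end of the path; N5-C8 measures 1.66 Å (bond order 0.90).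

Where does the transition state lie? The transition state lies at 54% of the stretch of the path in which the bonds change.

And how high does it stand? The calculation finds a barrier that comes to 34.3 kcal/mol above the minimum at the reactant end of the path, in electronic energy at B3LYP-D3(BJ)/def2-SVP in the gas phase. Next to that stands a barrier that comes to 36.0 kcal/mol above the minimum at the reactant end of the path, in electronic energy at ωB97M-V/def2-TZVP//B3LYP-D3(BJ)/def2-SVP in the gas phase.

How far has the bond change come at that saddle point? Judged by how far the bond change has come at the transition state, 46% (under 40% early, over 60% late), the transition state is central; the per cent of the stretch says where it lies on the way, which is another measure.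

Where does N5-C8 reach the midpoint of its change? N5-C8 reaches half of its change at 57% of the stretch of the path in which the bonds change. Along the path the bonds change in one stage.

Now go to the other side of the transition state and look at N5-C8 once again. 76% of the way along the stretch of the path in which the bonds change, the electronic energy at B3LYP-D3(BJ)/def2-SVP in the gas phase lies 28.4 kcal/mol above the minimum at the reactant end of the path; N5-C8 measures 2.19 Å (bond order 0.29). The point at 76% of that stretch is not the path's end: its energy stands 41.7 kcal/mol above the minimum at the product end of the path. The whole step comes with a -13.3 kcal/mol reaction energy between the minima at the two ends of the path, in electronic energy at B3LYP-D3(BJ)/def2-SVP in the gas phase.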